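A pyridone ring, with an isopropyl group on its nitrogen and a fluorophenyl ring on one carbon, links through an amide to a difluorophenyl ring, and that ring is bonded directly to the five-membered half of a fused pyrrole-pyrimidine. Here is the molecule: `c1n(cc(-c2ccc(cc2)F)c(=O)c1C(Nc1c[c:6]([c:5](-[c:2]2[c:4]3c(ncnc3[NH2:1])[nH][cH:10]2)[cH:8]c1F)[F:9])=O)C(C)C`

The moving part is the single bond C5-C2, which holds the difluorophenyl ring at C5 to the five-membered ring at C2. The amide and the pyridone end lie far from that bond on the drawing. The step is a biaryl-type turn through the plane. Next to the axis, C4 belongs to a fused ring, C10 bears a hydrogen, C6 bears a fluorine and C8 bears a hydrogen. OrbMol v2 (a neural network potential) yielded both energies and geometries.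

The forecaster, with only the drawing and the motion in hand, saw an unsymmetrical fused side: C10 carried only the small H10, while C4 was a ring-fusion carbon whose neighbouring carbon held the amino group with H1, peri to the biaryl bond. In the flat form the forecaster judged F9 against H10 a mild contact, even slightly attractive, and placed the costly contact on the other side, where H8 was pushed into the amino nitrogen and its H1. The five-membered ring splayed its outer bonds and eased that clash, the forecaster reasoned, though not enough to allow a flat start, which was therefore taken as clearly twisted with some conjugation between the rings retained. Passing through the plane was thought to lose nothing electronically, leaving the barrier almost wholly steric. Relaxation was counted as help, with the amino group free to pyramidalise and rotate and the biaryl bond angles free to open and bend. The distant amide and pyridone portion was set aside as a spectator, and the forecaster settled on a moderate barrier.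

Now to the calculation, which follows the turn from the start through the saddle point to the end. The potential approximates ωB97M-V with def2-TZVPD. At the start the twist about C5-C2 is about 45°, at the saddle point 20°, at the end about 45°. On the twist at the start the forecaster gave 50°, which is about 5° too wide. At the saddle point C6 faces C10 and C8 faces C4. A second flat form, C6 beside C4, was left out. At the saddle point, where C6 meets C10, F9···H10 is down to 2.15 Å, and where C8 passes C4, H8···H1 closes to 1.75 Å in the transition state. The torsion angle C6-C5-C2-C4 is 157° in the transition structure. The angle C8-C5-C2 passes from 121° through 124° at the saddle to 121°. At the start C5-C2 is 1.47 Å, at the transition state 1.48 Å, at the end 1.47 Å. Gas-phase electronic energy is meant, measured from the starting form. The path passes through a saddle point 8.9 kcal/mol above the start. The path started from one starting conformer. End minus start is 0.0 kcal/mol, too little to call one the lower. For the barrier the guess was 6.5 kcal/mol, 2.4 kcal/mol too low.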